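In `CC(C)(C)[C:1](C(=[OH+])[C:9](F)=[CH2:2])=[CH2:5]>>CC(C)(C)[C:1]1=C(O)[C+:9](F)[CH2:2][CH2:5]1`, a tert-butyl group sits on C1 and a fluorine atom sits on C9. The step drawn here, read from left to right, is a Nazarov cyclisation.

The reactant `[CH2:2]=[C:9](F)C(=[OH+])[C:1](=[CH2:5])C(C)(C)C` is a cation with its formal positive charge drawn on a protonated oxygen. This oxygen is doubly bonded to a central carbon, and that carbon carries two alkenyl arms. In one arm, C9 is doubly bonded to the methylene end C2. C9 bears the fluorine atom and no hydrogen. In the other arm, C1 is doubly bonded to the methylene end C5. C1 bears the tert-butyl group and no hydrogen. C2 and C5 each carry two hydrogens and no other substituent. Read along the carbon chain, the order is C2, C9, the central carbon, C1, C5, an open chain of five carbons with a methylene group at each end. The fluorine atom therefore stands next to the C2 end and the tert-butyl group next to the C5 end.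

One bond forms in this step: C2-C5, between the two methylene ends. C2-C9 drops to a single bond, and C1-C5 drops to a single bond. The product `CC(C)(C)[C:1]1=C(O)[C+:9](F)[CH2:2][CH2:5]1` contains a five-membered carbocycle closed by the new bond. In it, C2 and C5 are ring methylene groups, and C9 bears the fluorine atom and the formal positive charge. The oxygen is now a hydroxyl group on the central carbon, which is doubly bonded to C1, and C1 still bears the tert-butyl group.

Gas phase, electronic energies, barriers from the reactant at its lowest located minimum; the geometries come from B3LYP-D3(BJ)/def2-SVP. This step's barrier reads 14.4 kcal/mol at M06-2X/def2-TZVP and 13.7 kcal/mol at ωB97M-V/def2-TZVP, a move by -0.7 kcal/mol. Its class, 130 steps computed alike, has a median of -0.7 kcal/mol for that change, with eight of ten from -1.4 kcal/mol to -0.2 kcal/mol: this step lies inside that span. What to allow for on a next step of this class computed alike: 0.7 kcal/mol around the barrier at M06-2X/def2-TZVP with the class's median added, as in eight of ten or more of these steps. For this step too the sum came within the allowance: 13.7 kcal/mol, 0.0 kcal/mol from its barrier at ωB97M-V/def2-TZVP; without the median added the miss is 0.7 kcal/mol; this step is one of the 130 steps counted.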